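`[H]/[N:6]=[N+:9](\[CH-:8]C)[CH2:7]C>>[H]/[N:6]=[N:9]\[CH:8](C)[CH2:7]C`

As drawn, the reactant has a nitrogen-nitrogen double bond whose inner nitrogen is positive and bears an ethyl group and a carbanionic carbon with a methyl group. The product is a neutral diazene with a secondary butyl group. C8-C7 forms and C7-N9 breaks, an ethyl shift from nitrogen to the neighbouring carbon.

Bond by bond, the Wiberg order (IAO basis, at B3LYP-D3(BJ)/def2-SVP) at the reactant end of the path, then at the transition state, then at the product end: C8-C7 0.00, 0.37, 0.98; C7-N9 0.94, 0.37, 0.01; C8-N9 1.45, 1.35, 0.98; N9-N6 1.36, 1.61, 2.01.

C7 is the methylene carbon of the migrating ethyl group, bonded to the cationic nitrogen in the reactant and to the former carbanion carbon in the product. In the calculation, at the transition state C7-N9, which breaks, has gone through 61% of its change in bond order, the most among the bonds that form or break, and C8-C7, which forms, through 38%, the least.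

C7-N9 makes up 73% of the stretching of the two forming and breaking bonds in the transition state's imaginary mode (569i cm-1): the largest share.

Again reactant end, transition state, product end of the path: the labelled atoms' IAO charges, at B3LYP-D3(BJ)/def2-SVP, in e: C8 -0.17, -0.05, -0.02; C7 -0.12, -0.15, -0.22; N9 0.16, -0.02, -0.09; N6 -0.54, -0.45, -0.23.

N9 is the central nitrogen, drawn with a positive formal charge in the reactant and neutral in the product, with the terminal nitrogen and its hydrogen next to it. By the computed charges, the largest shift toward negative charge among the labelled atoms on the way to the transition state is N9's: 0.18 e.

C8 is the carbon drawn as a carbanion, carrying a methyl group and one hydrogen beside the central nitrogen. Along the same stretch of the path, among the labelled atoms C8 has become more positive by 0.12 e on the way to the transition state, more than any other.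

Added up over the changing bonds that end at one atom, the Wiberg orders at the reactant end of the path, at the transition state and at the product end come to: N9 (C7-N9, C8-N9 and N9-N6): 3.75, 3.33, 3.00, at the transition state neither lowest nor highest by as much as 0.10; C8 (C8-C7 and C8-N9): 1.45, 1.72, 1.96, at the transition state neither lowest nor highest by as much as 0.10.

For the ethyl shift from N9 to C8 the calculation finds a barrier of 59.5 kcal/mol in electronic energy above the minimum at the reactant end of the path at ωB97M-V/def2-TZVP//B3LYP-D3(BJ)/def2-SVP in the gas phase.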